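`CC/[C:3](C)=[S+:7]/[O-:4].c1coc([C:1]#[CH:6])n1>>CC[C@:3]1(C)[S:7][O:4][C:1](c2ncco2)=[CH:6]1`

`C/[C:3](CC#N)=[S+:7]\[O-:4].c1coc([C:1]#[CH:6])n1>>C[C@:3]1(CC#N)[S:7][O:4][C:1](c2ncco2)=[CH:6]1`

One class holds both reactions shown: taken from left to right as drawn, either one is a 1,3-dipolar cycloaddition of a sulfine (a thiocarbonyl oxide) to an alkyne.

Both the ethyl member and the cyanomethyl member take the same alkyne on the left-hand side: C1 and C6 are joined by a triple bond, C6 carries a hydrogen, and C1 carries a five-membered ring with one oxygen and one nitrogen, attached at the ring carbon between those two atoms. The other molecule on that side is in each case a sulfine: C3 is double-bonded to S7, S7 bears a positive formal charge, and O4, attached to S7, bears a negative one. The right-hand side of each reaction is a single molecule with a five-membered ring of C3, S7, O4, C1 and C6. The bonds new on that side are C3-C6 and O4-C1, the same two in each member. No bond between labelled atoms is gone outright. C3-S7 drops to a single bond, C6-C1 stands as a double bond in the ring, and the formal charges on S7 and O4 are absent. The one group that is changed stands on C3 beside a methyl group: an ethyl group in the ethyl member, a cyanomethyl group in the cyanomethyl member. On each side it sits directly on C3, an atom whose bonds change, and in the cyanomethyl member a methylene carbon separates the cyano group from C3.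

Right-hand side less left-hand side, taken between the separate, relaxed molecules of the two sides: that is either member's reaction energy; reaction energies are ranked with their signs, the more negative being the lower, and not ranked at 1.0 kcal/mol or less apart; the reaction energies compared are electronic ones, for the gas phase; the same structures, those optimised at B3LYP-D3(BJ)/def2-SVP, are used at both levels.

For the reaction energy at B3LYP/def2-SVP the calculation returns -54.6 kcal/mol for the ethyl member and -56.1 kcal/mol for the cyanomethyl member: a difference of 1.5 kcal/mol, and the cyanomethyl member lies lower.

The reaction energies at B3LYP-D3(BJ)/def2-SVP are -62.0 kcal/mol (the ethyl member) and -63.2 kcal/mol (the cyanomethyl member); the cyanomethyl member's reaction energy is the lower of the two, by 1.2 kcal/mol.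

Run the cyanomethyl member's reaction forwards and the ethyl member's backwards, on paper: the energy of that exchange is the cyanomethyl member's reaction energy less the ethyl member's.

On going from B3LYP/def2-SVP to B3LYP-D3(BJ)/def2-SVP the reaction energy of the ethyl member shifts by -7.4 kcal/mol, the one of the cyanomethyl member by -7.1 kcal/mol: the difference goes from -1.5 kcal/mol to -1.2 kcal/mol, a change of 0.3 kcal/mol.

From 461 reactions of this class 566 pairs were formed and counted: 0.7 kcal/mol is the median size of a difference's change, 8.4 kcal/mol that of a reaction energy's shift; in eight pairs out of ten the change is 1.3 kcal/mol or less; 429 pairs can be ranked at B3LYP/def2-SVP, and at B3LYP-D3(BJ)/def2-SVP the ranking is unchanged in 390, reversed in 1 and lost, as too close, in 38; this pair was itself counted.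

On a further pair from this class, the difference at B3LYP/def2-SVP serves as the estimate at B3LYP-D3(BJ)/def2-SVP, to within 1.3 kcal/mol eight times out of ten; of the 429 ranked pairs the ranking survives in 390; single reaction energies are shifted at least twice as much, 8.4 kcal/mol against 0.7 kcal/mol in the median; agreement between the two settings is counted; the accuracy of either level is a separate matter.

This pair: a change of 0.3 kcal/mol in the difference, within the 1.3 kcal/mol that covers eight pairs in ten; the ranking is the same both times: the cyanomethyl member lies lower at B3LYP/def2-SVP and at B3LYP-D3(BJ)/def2-SVP.

How often such an estimate holds was counted on some computed cases of the class; for further cases it may hold less often.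

The def2-SVP basis is too small for the bonds of oxidised sulfur. With the geometries unchanged, a better level, ωB97M-V/def2-TZVP, gives reaction energies of -51.2 kcal/mol for the ethyl member and -52.9 kcal/mol for the cyanomethyl member.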